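The bonds first. In `CO/[C:7](=[N:5]\C)[N-:3][N+:2]#[C:1]c1ccncc1>>CO[c:7]1[n:5](C)[c:1](-c2ccncc2)[n:2][n:3]1`, C1-N5 is the one bond that forms. Look at where the atoms start. C1 carries the pyridine ring and is drawn with a triple bond to N2. N5 carries the methyl group and is drawn with a double bond to C7. C7 carries the methoxy group and is drawn with a single bond to N3. On the right, all three of those bonds are ring bonds. Count the atoms of the product ring: there are five.

As drawn, from left to right, this step is a ring closure of an N-imidoyl nitrile imine to a 4H-1,2,4-triazole.

So what do you want to know? How high is the climb to the saddle point, and does that height stay put when you change the kind of energy or the zero of the count? For a start, the level is ωB97M-V/def2-TZVP//B3LYP-D3(BJ)/def2-SVP in the gas phase, the energies are given in electronic energy and a barrier is counted from the reactant at its lowest located minimum, unless something else is named. The calculation finds a barrier of 4.9 kcal/mol at ωB97M-V/def2-TZVP//B3LYP-D3(BJ)/def2-SVP in the gas phase, in electronic energy, above the reactant at its lowest located minimum.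

Now walk through the kinds of energy. What happens when you add the zero-point energy? You arrive at a barrier of 4.5 kcal/mol at ωB97M-V/def2-TZVP//B3LYP-D3(BJ)/def2-SVP in the gas phase, in electronic energy with zero-point energy, above the reactant at its lowest located minimum. Next comes enthalpy, with a barrier of 4.0 kcal/mol at ωB97M-V/def2-TZVP//B3LYP-D3(BJ)/def2-SVP in the gas phase, in enthalpy, above the reactant at its lowest located minimum. And free energy? Here you have a barrier of 5.2 kcal/mol at ωB97M-V/def2-TZVP//B3LYP-D3(BJ)/def2-SVP in the gas phase, in free energy (harmonic, 1 atm), above the reactant at its lowest located minimum.

The treatment of low modes after Grimme gives each vibration an entropy between that of a harmonic oscillator and that of a free rotor, the closer to the rotor the softer the vibration, and it leaves zero-point energy and enthalpy harmonic. With that treatment, you get a barrier of 5.1 kcal/mol at ωB97M-V/def2-TZVP//B3LYP-D3(BJ)/def2-SVP in the gas phase, in free energy (low modes after Grimme, 1 atm), above the reactant at its lowest located minimum. Change the standard state and you read a barrier of 5.1 kcal/mol at ωB97M-V/def2-TZVP//B3LYP-D3(BJ)/def2-SVP in the gas phase, in free energy (low modes after Grimme, 1 M), above the reactant at its lowest located minimum. For the harmonic treatment, the same change brings a barrier of 5.2 kcal/mol at ωB97M-V/def2-TZVP//B3LYP-D3(BJ)/def2-SVP in the gas phase, in free energy (harmonic, 1 M), above the reactant at its lowest located minimum.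

And the starting point of the count? A single molecule reacts here, so no separated partners enter. The path has a starting point of its own, and from there you get a barrier of 4.9 kcal/mol at ωB97M-V/def2-TZVP//B3LYP-D3(BJ)/def2-SVP in the gas phase, in electronic energy, above the minimum at the reactant end of the path.

Where does the step lead? The step has a -59.5 kcal/mol reaction energy at ωB97M-V/def2-TZVP//B3LYP-D3(BJ)/def2-SVP in the gas phase, in electronic energy, between the minima at the two ends of the path. The path shows a -51.7 kcal/mol reaction energy at B3LYP-D3(BJ)/def2-SVP in the gas phase, in electronic energy, between the minima at the two ends of the path.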